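The labels on the reaction `[CH2:3]=[CH2:6].[H]/N=C/[C:2](=[C:7]=N)[CH3:1]>>[H]/N=C/[C:2](/[C:7](=N\[H])[CH2:6][CH3:3])=[CH2:1]` name the bonds that have to be made and broken. Sorted by what happens to the bonds, this step stands with steps that start from two molecules, from a public data set, recomputed alike, in which likewise a carbon-carbon bond forms, a carbon-hydrogen bond forms, a carbon-hydrogen bond breaks, a carbon-carbon single bond becomes a double bond and two carbon-carbon double bonds become single bonds. Of a structure only the changing bonds, and which of them have an atom in common, decide on membership; 10 non-hydrogen atoms is the largest member's size.

One molecule is ethene, in which C3 and C6 are joined by a double bond and each bears two hydrogens. The other is a ketenimine. Its central carbon, C7, bears no hydrogen and stands between two double bonds, one to C2 and one to a nitrogen that carries a hydrogen. C2 bears two groups: the methyl carbon C1, which holds H1 among its three hydrogens, and an imine group, a carbon with one hydrogen that is double-bonded to a nitrogen with a hydrogen of its own. C6-C7 and C3-H1 form, and C1-H1 breaks. C6-C3 and C7-C2 each drop to a single bond, and C2-C1 rises to a double bond. At the saddle point the reacting atoms C1, C2, C7, C6, C3 and H1 form a ring of six atoms. The product has a new ethyl group on C7, which is now an imine carbon, and a new methylene end, C1, on C2.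

Barriers from the separated molecules, in electronic energy, in the gas phase, on geometries optimised at B3LYP-D3(BJ)/def2-SVP. 34.7 kcal/mol at B3LYP/def2-SVP, 28.9 kcal/mol at B3LYP-D3(BJ)/def2-SVP: this step's barrier moves by -5.8 kcal/mol between the two. That move has a median of -7.9 kcal/mol in its class (41 steps computed alike) and runs from -9.9 kcal/mol to -6.2 kcal/mol in eight of ten: this step lies over the upper end of that span. What carries over to a next step computed alike is the barrier at B3LYP/def2-SVP plus the class's median, with an allowance of 2.0 kcal/mol, as an estimate of the barrier at B3LYP-D3(BJ)/def2-SVP: eight of ten or more of the counted steps lay inside. Taken as it is, this step's barrier at B3LYP/def2-SVP misses the one at B3LYP-D3(BJ)/def2-SVP by 5.8 kcal/mol; adding the median gives 26.8 kcal/mol and leaves 2.1 kcal/mol: outside the allowance. This step is one of the 41 steps counted.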